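Read the reacting atoms off the drawing of `COC(=O)C1=C(C(F)(F)F)[C@H:6]2[N:9]=[N:7][C@:5]1(C)[N:8]=[N:4]2>>COC(=O)c1c(C(F)(F)F)[cH:6][n:9][n:7][c:5]1C.[N:4]#[N:8]`: C5 carries a methyl group, and the ring carbon next to it carries the ester group. C6 carries one hydrogen, and the ring carbon next to it carries the trifluoromethyl group. Two bridges of two nitrogen atoms each span C5 and C6: one runs through N8 and N4, the other through N7 and N9.

As drawn, from left to right, this step is a retro-Diels-Alder loss of dinitrogen from the bicyclic adduct of an azine and an alkyne.

The bonds that break are C5-N8 and N4-C6, and N8 and N4 leave as dinitrogen. N7 and N9 stay behind in the ring with C5, C6 and the two substituted carbons.

The forecaster reasoned that free dinitrogen and a new aromatic ring should put the product side very low. It expected the transition state to be early for that reason. The forecaster reasoned that this transition state should already enjoy much of the gain from the forming ring, so the barrier should be low. It expected one stage through a single transition state, with no intermediate of any kind. A diradical or zwitterion with one bond broken was thought to lie above that concerted saddle. The forecaster also reasoned that the more substituted C5 should better support the loss of bonding, so C5-N8 should break before N4-C6. It thought that the trifluoromethyl group next to C6 should not help C6 release nitrogen.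

The level is B3LYP-D3(BJ)/def2-SVP in the gas phase, the energies are given in electronic energy and a barrier is counted from the minimum at the reactant end of the path, unless something else is named. The bond orders are of Wiberg's kind, in the IAO basis.

The bonds to watch are C5-N8 and N4-C6. At 14% of the stretch of the path in which the bonds change, the electronic energy at B3LYP-D3(BJ)/def2-SVP in the gas phase is 1.0 kcal/mol above the minimum at the reactant end of the path, with C5-N8 at 1.70 Å (bond order 0.68), N4-C6 at 1.67 Å (0.71).

How high is the barrier? The calculation gives a barrier of 1.8 kcal/mol at ωB97M-V/def2-TZVP//B3LYP-D3(BJ)/def2-SVP in the gas phase, in electronic energy, above the minimum at the reactant end of the path. On the path itself the climb comes out as a barrier of 1.0 kcal/mol at B3LYP-D3(BJ)/def2-SVP in the gas phase, in electronic energy, above the minimum at the reactant end of the path. The blind forecast of 9.0 kcal/mol for the barrier in electronic energy above the minimum at the reactant end of the path at B3LYP-D3(BJ)/def2-SVP in the gas phase was 8.0 kcal/mol too high.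

Where does the transition state lie? 14% of the stretch of the path in which the bonds change lies before the transition state. The blind forecast that the transition state would be early holds: early or late is judged here by the bond orders: on average the two breaking bonds have come 23% of their way at the transition state (early under 40%, late over 60%), which makes it early; the place on the way, in per cent of the stretch, is a second measure.

Do C5-N8 and N4-C6 change one after the other? The blind forecast that C5-N8 would change before N4-C6 along the path does not hold: along the path C5-N8 and N4-C6 change together. C5-N8 reaches half of its change at 32% of the stretch of the path in which the bonds change, and N4-C6 reaches half of its change at 33% of that stretch.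

What of the shape of the path? The blind forecast that the path would run in one stage holds: along the path the bonds change in one stage.

Now C5 and N8, and C6 and N4, once more. At 77% of the stretch of the path in which the bonds change, the electronic energy at B3LYP-D3(BJ)/def2-SVP in the gas phase is 31.2 kcal/mol below the minimum at the reactant end of the path, with C5-N8 at 2.27 Å (bond order 0.09), N4-C6 at 2.28 Å (0.10).

The path goes on beyond the point at 77% of that stretch: the energy there is still 28.8 kcal/mol above the minimum at the product end of the path. The calculation arrives at a -60.0 kcal/mol reaction energy at B3LYP-D3(BJ)/def2-SVP in the gas phase, in electronic energy, between the minima at the two ends of the path.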